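Cyano member: `N#C[CH2:4]/[CH:3]=[CH:9]\[CH:2]=[CH2:1]>>N#C/[CH:4]=[CH:3]/[CH:9]=[CH:2]\[CH3:1]`. Methoxy member: `CO[CH2:4]/[CH:3]=[CH:9]\[CH:2]=[CH2:1]>>CO/[CH:4]=[CH:3]/[CH:9]=[CH:2]\[CH3:1]`. Taken from left to right as drawn, the one reaction is a [1,5]-sigmatropic hydrogen shift and so is the other.

Same in both reactions: an open chain of five labelled carbons, running C1, C2, C9, C3, C4, and the same set of bond changes along it. Left-hand side of each: a diene with a methylene end at C1, and with H4 on C4, the carbon just beyond the diene. Right-hand side of each: a diene again, now with a methyl end at C1 that holds H4. Note for later: the right-hand side has the new bond H4-C1, and H4-C4 is gone. C4-C3 and C9-C2 rise to double bonds; C3-C9 and C2-C1 drop to single bonds. The one group changed is the substituent on C4: a cyano group, bonded through its carbon, in the cyano member; a methoxy group, bonded through its oxygen, in the methoxy member. On both sides it sits directly on C4, an atom whose bonds change, at the chain end opposite C1.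

The reaction energies compared are electronic ones, for the gas phase; right-hand side less left-hand side, taken between the reactant and the product, each at its lowest located minimum: that is either member's reaction energy; a difference of 1.0 kcal/mol or less is too close to call; above that, the lower reaction energy is the more negative or less positive one; the four numbers rest on the structures optimised at B3LYP-D3(BJ)/def2-SVP.

The cyano member's reaction energy at B3LYP/def2-SVP amounts to -7.5 kcal/mol, the methoxy member's to -9.7 kcal/mol: a difference of 2.2 kcal/mol, and the methoxy member lies lower.

For the reaction energy at B3LYP-D3(BJ)/def2-SVP the calculation returns -7.2 kcal/mol for the cyano member and -9.4 kcal/mol for the methoxy member; the difference comes to 2.2 kcal/mol, and the lower value belongs to the methoxy member.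

Subtracting the cyano member's reaction energy from the methoxy member's gives the energy of a formal exchange: the methoxy member's reaction forwards, the cyano member's backwards.

Putting B3LYP-D3(BJ)/def2-SVP in place of B3LYP/def2-SVP shifts the cyano member's reaction energy by +0.3 kcal/mol and the methoxy member's by +0.3 kcal/mol; the difference is -2.2 kcal/mol both times: unchanged to the tenth.

From 105 reactions of this class 146 pairs were formed and counted: signs aside, the median is 0.6 kcal/mol for a reaction energy's shift and 0.4 kcal/mol for a difference's change, and 0.8 kcal/mol bounds the change in eight pairs out of ten; of 77 pairs with a lower member at B3LYP/def2-SVP, that member is still the lower at B3LYP-D3(BJ)/def2-SVP in 68, the other one in none, and the call is too close in 9; that count includes this pair.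

If the pair is a new one of this class, no correction is applied: the difference at B3LYP/def2-SVP is taken over at B3LYP-D3(BJ)/def2-SVP, and eight times out of ten that misses by 0.8 kcal/mol or less; the ranking is kept in 68 of 77 ranked pairs; one reaction energy alone shifts by 0.6 kcal/mol in the median, more than the 0.4 kcal/mol of a difference but short of double; whether either level is right in itself, these counts do not say.

The rule holds exactly here: the difference is the same to the tenth at both settings; at B3LYP/def2-SVP as at B3LYP-D3(BJ)/def2-SVP, the lower reaction energy belongs to the methoxy member.

How often such an estimate holds was counted on some computed cases of the class; for further cases it may hold less often.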